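What did the forecaster have to work with? Only the drawn structures, the list of bonds that change, and the setting of the calculation. The reactant is `N[CH:2](C[CH:5]=O)[CH:1]=O`. The products are `N[CH:2]1C[C:5]1=O` and `O=[CH2:1]`. No energy, no length and no bond order was at hand.

What do the drawings say by themselves? In the reactant C2 bears the amino group, the formyl carbon C1 and a methylene group, and that methylene group joins C2 to the aldehyde carbon C5, which bears H5. C2-C1 breaks and C5-H5 breaks. C2-C5 forms, so a three-membered ring with a ketone carbon appears in the first product. C1-H5 forms, which gives the second product. At the transition state the reacting atoms C1, C2, C5 and H5 form a ring of four atoms.

How high did the forecaster think the barrier would be? The forecaster reasoned that four atoms arranged in so small a ring overlap poorly. It reasoned that an exchange of single bonds with nothing to assist it would cost very much energy. The amino group on C2 was thought to help somewhat, since it could steady C2 as the formyl group leaves. Even so, the forecaster expected a very high barrier.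

What lengths did it picture? The forecaster thought that the help from the amino group would let C2-C1 stretch to a largely broken bond. The forecaster reasoned that the one-carbon bridge keeps C2 and C5 close in the reactant. The closure of C2-C5 was expected to have come a good distance, though somewhat less than the cleavage.

And the look of the saddle point? The forecaster reasoned that the ring product should cost much energy against the open reactant. It concluded that the transition state would be late.

The RGD1 data set gives the saddle point and the energies: electronic energies at B3LYP-D3/TZVP in the gas phase, each side as the set optimised it, each molecule on its own. Ours, on the set's geometries, are the bond orders (Wiberg, IAO basis) and the IAO charges, at B3LYP-D3(BJ)/def2-SVP. The set assigned the saddle point to this reaction with a trained classifier, and it reports no path followed from it at a DFT level.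

Where do the two carbon-carbon bonds stand at the saddle point? The optimised structure has C2-C1 measuring 2.32 Å at the transition state. On this breaking bond: the forecast of 2.30 Å for C2-C1 was 0.02 Å too short, which counts as a hit. The ring-closing contact appears with C2-C5 measuring 1.77 Å. The forecast of 1.90 Å for C2-C5 was 0.13 Å too long, which counts as a hit.

Where is the hydrogen? The same structure shows C5-H5 measuring 1.35 Å and C1-H5 measuring 1.30 Å. The bond orders that go with them are a C5-H5 bond order of 0.39 and a C1-H5 bond order of 0.48.

What does the step cost? The data set's energies include a 52.0 kcal/mol reaction energy. For the way back there is a reverse barrier of 38.0 kcal/mol above the separate products. In the forward direction the calculation finds a barrier of 90.0 kcal/mol above the reactant. As for that height, the blind forecast of 90.0 kcal/mol for the barrier was exactly right, which counts as a hit.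

How far has each bond come? For the two bonds that break, C2-C1 has made 75% of its change in bond order at the transition state, and C5-H5 has made 57% of its change in bond order. For the two that form, C2-C5 has made 55% of its change in bond order, and C1-H5 has made 52% of its change in bond order. On average the four forming and breaking bonds stand at 60% of their change in bond order. Now to the position of the saddle point between the two sides: the blind forecast that the transition state would be late does not hold: the saddle point is central.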